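What has to give way, at a single saddle point, for this acetate to part with acetic acid, and what does that cost? The step as drawn is `C1(C(C2CC2)O[CH2:1][C@@H:9]([O:2][C:8](=[O:3])C)CNC(C)(C)C)CC1>>[C:8](=[O:2])(C)[OH:3].CC(C)(NC/[CH:9]=[CH:1]\OC(C1CC1)C1CC1)C`. The reaction is a loss of acetic acid from an acetate.

The labelled structures name the changes. O3-H1 forms, while O2-C9 and C1-H1 break. In the drawing, C8-O3 becomes single, C8-O2 becomes a double bond, and C9-C1 becomes a double bond. Read as a chain, the reacting atoms run O3, C8, O2, C9, C1, H1, and the new bond joins the two terminal atoms of that chain. C9 carries the acetate oxygen O2 and a methylene group bearing the tert-butylamino nitrogen. C1 carries H1 and the ether oxygen with its dicyclopropylmethyl group. Neither of these groups has a bond that forms or breaks in the drawing.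

Throughout, GFN2-xTB provided the bond orders, of Wiberg's kind. What, then, does the saddle point look like? Is H1 nearer to C1 or to O3 there? How much of the O2-C9 bond remains? How do the two carbon-oxygen bonds at C8 compare?

In the reactant, the computed structure shows an O2-C9 distance of 1.45 Å at the path's start and C1-H1 measuring 1.09 Å at the start of the path. The forming and breaking bonds come out at 1.41 Å for O3-H1 and 2.18 Å for O2-C9 and 1.27 Å for C1-H1 in the transition structure. The acetic acid of the product has an O3-H1 distance of 0.98 Å in the path's last minimum.

Around H1, the computation returns a C1-H1 bond order of 0.51 in the transition structure and an O3-H1 bond order of 0.29. The bond to the departing oxygen shows an O2-C9 bond order of 0.21, and the carbon pair that becomes the new double bond shows a C9-C1 bond order of 1.34. Within the acetate unit, the saddle point has a C8-O3 bond order of 1.41 and a C8-O2 bond order of 1.51.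

How high does this arrangement stand? Now the energies: barriers start from the starting minimum, as gas-phase free energy (Grimme's treatment of low modes, 1 atm and 298 K). A neural network potential named OrbMol v2 supplied both energies and geometries. The potential was trained to match ωB97M-V/def2-TZVPD. The electronic energies were corrected by a small network taught on related steps at the potential's target DFT level. For this step there is a 43.1 kcal/mol barrier. And where does the step finish? The balance comes to a reaction energy of 3.4 kcal/mol, between the two end minima, where the products lie together as one complex. A single starting conformer stands behind the barrier. Thermal terms were taken from the potential without the correction.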